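Question: what does "the barrier" mean for the addition of `CSC=C=O` to `CC1=CC1`, and how high is it in each way of counting?

Start with the structures as drawn. In `CS[CH:8]=[C:5]=O`, C8 carries a methylthio group and a hydrogen, and C5 carries the oxygen. In `C[C:9]1=[CH:7]C1`, C9 carries a methyl group and C7 a hydrogen, and both sit in a three-membered ring. The bonds C8-C9 and C5-C7 form, and the product `CS[C@@H]1C(=O)[C@H]2C[C@]21C` has a four-membered ketone ring fused to the three-membered ring.

The forecaster reasoned that C5 would attack C7, with positive character on C9 supported by the methyl group. It reasoned that the methylthio group should also ease the climb. The forecaster judged the ring-bound double bond of the small ring to be weak and eager to react, so that the barrier should come out below that of an ordinary alkene. The same release was expected to make the reaction more exothermic than a normal addition of this kind.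

An energy needs a convention: barriers are counted from the separated molecules; unless something else is named they are given in electronic energy, in the gas phase, at ωB97M-V/def2-TZVP//B3LYP-D3(BJ)/def2-SVP. The saddle point then has a barrier in electronic energy above the separated molecules at ωB97M-V/def2-TZVP//B3LYP-D3(BJ)/def2-SVP in the gas phase that comes to 15.1 kcal/mol. On that number, the blind forecast of 17.0 kcal/mol for the barrier in electronic energy above the separated molecules at ωB97M-V/def2-TZVP//B3LYP-D3(BJ)/def2-SVP in the gas phase lies 1.9 kcal/mol over the calculated value and counts as a hit. For the energy of the whole step, the blind forecast of -58.0 kcal/mol for the reaction energy in electronic energy between the separate, relaxed molecules of the two sides at ωB97M-V/def2-TZVP//B3LYP-D3(BJ)/def2-SVP in the gas phase lies 6.1 kcal/mol under the calculated value.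

Now the kind of energy. With vibrations at rest included, the calculation has a barrier in electronic energy with zero-point energy above the separated molecules at ωB97M-V/def2-TZVP//B3LYP-D3(BJ)/def2-SVP in the gas phase that comes to 16.3 kcal/mol. Next comes a barrier in enthalpy above the separated molecules at ωB97M-V/def2-TZVP//B3LYP-D3(BJ)/def2-SVP in the gas phase that comes to 15.7 kcal/mol. The free energy of activation is the difference in free energy between the saddle point and the starting molecules, thermal and entropic terms included. In its plainest form it is a barrier in free energy (harmonic, 1 atm) above the separated molecules at ωB97M-V/def2-TZVP//B3LYP-D3(BJ)/def2-SVP in the gas phase that comes to 28.8 kcal/mol. Treating the low modes differently and changing the standard state leaves a barrier in free energy (low modes after Grimme, 1 M) above the separated molecules at ωB97M-V/def2-TZVP//B3LYP-D3(BJ)/def2-SVP in the gas phase that comes to 27.4 kcal/mol.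

Then the level of theory: the barrier in electronic energy above the separated molecules in the gas phase, always with the saddle point and the minima on both sides as optimised at B3LYP-D3(BJ)/def2-SVP, comes to 9.4 kcal/mol at B3LYP-D3(BJ)/def2-SVP, 13.4 kcal/mol at M06-2X/6-311+G(d,p), 14.7 kcal/mol at M06-2X/def2-TZVP, 15.6 kcal/mol at ωB97X-D/def2-TZVP and 15.1 kcal/mol at ωB97M-V/def2-TZVP.

Finally the medium. For the polar solvent, going from the gas phase to the SMD (solvation model based on density) continuum model of acetonitrile at B3LYP-D3(BJ)/def2-SVP, in electronic energy, lowers the barrier, counted from the separated molecules, by 2.0 kcal/mol. For the other solvent, going from the gas phase to the SMD (solvation model based on density) continuum model of toluene at B3LYP-D3(BJ)/def2-SVP, in electronic energy, moves the barrier, counted from the separated molecules, by 0.4 kcal/mol, which counts as about the same.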